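Take the two molecules in front of you, `C[C@H:7]1[CH:2]=[CH:8][CH2:5][N:6]=[N:9]1` and `[CH:8]1=[CH:2][C@H:7](c2ccoc2)[N:9]=[N:6][CH2:5]1`. Each is a six-membered ring that holds a nitrogen-nitrogen double bond, and each gives off dinitrogen and leaves a diene. Which bonds must go? C7-N9 breaks and C5-N6 breaks. Now, where is the one change? It sits on C7, an atom that loses a bond to nitrogen: you have a methyl group there in one member and a 3-furyl group in the other. C5, the second carbon that loses a bond to nitrogen, carries hydrogen alone in both.

What would you expect from the structures alone? The forecaster reasoned that C7 would flatten as its bond to N9 stretched. The forecaster argued that a ring on C7 could then overlap with the developing p orbital, whereas a methyl group could offer only weak help. The forecaster expected the 3-furyl member to have the lower barrier through this conjugation with the end of the forming diene, and it guessed a size for the gap.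

First the ground rules: barriers are counted from the reactant at its lowest located minimum; unless something else is named they are given in electronic energy, in the gas phase, at ωB97M-V/def2-TZVP//B3LYP-D3(BJ)/def2-SVP. On the order of the two members, the blind forecast that the 3-furyl member would have the lower barrier holds: the barrier in electronic energy above the reactant at its lowest located minimum at ωB97M-V/def2-TZVP//B3LYP-D3(BJ)/def2-SVP in the gas phase for the methyl member, 11.8 kcal/mol, is higher than that for the 3-furyl member, 9.3 kcal/mol. The blind forecast of 1.5 kcal/mol for the gap by which the 3-furyl member would lie below the other, both barriers taken in electronic energy above the reactant at its lowest located minimum at ωB97M-V/def2-TZVP//B3LYP-D3(BJ)/def2-SVP in the gas phase, came out 1.0 kcal/mol too small, which counts as a hit. Now read the effect from the methyl member onward: the barrier in electronic energy above the reactant at its lowest located minimum at ωB97M-V/def2-TZVP//B3LYP-D3(BJ)/def2-SVP in the gas phase of the methyl member lies 2.5 kcal/mol above that of the 3-furyl member. Beside these stands a second pair of barriers: the barrier in electronic energy above the reactant at its lowest located minimum at B3LYP-D3(BJ)/def2-SVP in the gas phase for the 3-furyl member, 5.8 kcal/mol, is lower than that for the methyl member, 8.4 kcal/mol.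

What happens at the two transition states? You need one term for this: by bond order is meant the Wiberg bond order in the IAO basis, at B3LYP-D3(BJ)/def2-SVP. Both saddle points can be placed on the path: the transition state is early in both members. You start at C7, the carbon that carries the group: the two members are about the same in the mean share of their change in bond order that the two breaking bonds have made and the share of its change in bond order that C7-N9 has made, all at the transition state. Then you cross the ring to C5, the carbon with hydrogen alone: the share of its change in bond order that C5-N6 has made at the transition state of the 3-furyl member, 26%, is smaller than that at the transition state of the methyl member, 36%. How evenly do the two bonds change? Here you compare the synchronicity: the synchronicity at the transition state of the 3-furyl member, 0.78, is smaller than that at the transition state of the methyl member, 0.96. Look inside one member: at the transition state of the methyl member, C7-N9 and C5-N6 are about equally far along.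

Where does each step end? With dinitrogen gone, the reaction energy in electronic energy between the separate, relaxed molecules of the two sides at ωB97M-V/def2-TZVP//B3LYP-D3(BJ)/def2-SVP in the gas phase for the 3-furyl member, -42.2 kcal/mol, is lower than that for the methyl member, -37.0 kcal/mol.

Does the share of change made by C5-N6 go along with the barrier here?

In this pair the lower barrier in electronic energy above the reactant at its lowest located minimum at ωB97M-V/def2-TZVP//B3LYP-D3(BJ)/def2-SVP in the gas phase goes with the smaller share of its change in bond order that C5-N6 has made at the transition state.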